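A forecaster of this step could see the structures of the substrate, the pyridone and the two products, and it could see which bonds change. It could see no number of the calculation: no energy, no length and no bond order. The reaction in view is `FC(CO[C@]([O-:1])([NH2+:8]CCC)[C@@H]1N2[C@@H](CC2=O)S(=O)(=O)[C@]1(/C=C\C(=O)N)C)(F)F.[nH:6]1cccc[c:7]1=[O:9]>>C1C(N2[C@@H]1S([C@]([C@@H]2[C@@]([OH:1])([NH:8]CCC)OCC(F)(F)F)(/C=C\C(N)=O)C)(=O)=O)=O.[OH:9][c:7]1[n:6]cccc1`. As drawn, the step is a proton relay via 2-pyridone that turns a zwitterionic tetrahedral adduct into the neutral form. In the substrate, N8 carries two hydrogens and a formal positive charge. O1 carries a formal negative charge. N8 and O1 are bonded to the same carbon, which also bears a trifluoroethoxy group. In the pyridone, H6 sits on the ring nitrogen N6, and O9 is the carbonyl oxygen on C7. Two bonds form, O1-H6 and H8-O9, and two break, N8-H8 and N6-H6. O9-C7 becomes a single bond.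

The forecaster reasoned that the separated charges of the substrate would be very costly, so it expected a strongly favourable step. It reasoned that O1 would remain a powerful base and would pull H6 toward itself. It expected H6 to move first and the transfer from N8 to O9 to come afterwards. The forecaster argued that O9 would be strongly basic once H6 had largely left N6. Taking H8 from N8 should then be favourable too. With so much driving force, the transition state should be early. The forecaster judged that the barrier would be mostly the cost of bringing O9 and H8 together. It concluded that H8 would have started to move and would stand closer to N8 than to O9.

OrbMol v2 (a neural network potential) supplied both geometries and energies. The zero is the minimum at the start of the path, in gas-phase electronic energy, unless noted; in that minimum the molecules form one complex. The calculation arrives at a 6.4 kcal/mol barrier for this step. The blind guess of 3.0 kcal/mol for the barrier ended up 3.4 kcal/mol too low. The same step carries a -1.2 kcal/mol reaction energy, between the minima at either end, the products lying together as one complex. At this level, and between these minima, the step is less favourable than the forecaster expected. The path was followed from a single starting conformer.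

The geometry of the saddle point comes next. The bond orders are Wiberg values, from GFN2-xTB. There the two bonds of H6 stand with an N6-H6 bond order of 0.44 at the saddle point and an O1-H6 bond order of 0.43. For H8, the corresponding pair is an N8-H8 bond order of 0.51 and an H8-O9 bond order of 0.37. On the pyridone, the saddle point shows an O9-C7 bond order of 1.32.

The lengths around H6 are these two pairs. The reactant side has N6-H6 measuring 1.04 Å at the reactant end, and the saddle point has N6-H6 measuring 1.28 Å in the transition structure. On the oxygen side, the saddle point has an O1-H6 distance of 1.20 Å at the saddle, and the product side has an O1-H6 distance of 1.00 Å at the path's end.

The remaining lengths belong to H8. The reactant side has N8-H8 of length 1.05 Å at the reactant end of the path, and the saddle point has N8-H8 measuring 1.22 Å in the transition structure. The guess of 1.15 Å for N8-H8 was 0.07 Å too short. On the pyridone oxygen, the product side has H8-O9 measuring 1.00 Å at the path's end, and the saddle point has an H8-O9 length of 1.28 Å in the transition structure. The forecast of 1.45 Å for H8-O9 proved 0.17 Å too long. The potential aims to copy ωB97M-V/def2-TZVPD. The energy of the saddle point was lowered by three tenths of a kcal/mol, a shift fitted to DFT on similar steps.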